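Start with what hangs on the reacting atoms. In `C=C[C:1]#[N+:9][O-:6]` a vinyl group sits on C1, and C1 is joined by a triple bond to N9. N9 carries the positive formal charge and holds O6, which carries the negative one. In `COC(=O)[C:5]#[C:2]C(F)(F)F` each end of the triple bond C2-C5 bears a group: a trifluoromethyl group on C2 and a methyl ester on C5, attached through its carbonyl carbon. Neither alkyne carbon has a hydrogen on it. The step as drawn is `C=C[C:1]#[N+:9][O-:6].COC(=O)[C:5]#[C:2]C(F)(F)F>>C=C[c:1]1[n:9][o:6][c:5](C(=O)OC)[c:2]1C(F)(F)F`. The step drawn here, read from left to right, is a 1,3-dipolar cycloaddition of a nitrile oxide to an alkyne.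

Two bonds form, and each joins one partner to the other. C1-C2 is a new carbon-carbon bond, and O6-C5 is a new carbon-oxygen bond. C1-N9 and C2-C5 are drawn as triple bonds on the left and as ring bonds on the right. Nothing leaves: every atom of both partners is still there on the right, and the double bond of the vinyl group, the ester and the trifluoromethyl group are drawn the same on both sides. What is new in `C=C[c:1]1[n:9][o:6][c:5](C(=O)OC)[c:2]1C(F)(F)F` is a five-membered ring of C1, N9, O6, C5 and C2, an isoxazole, with formal charges gone from N9 and O6. In that ring C1 bears the vinyl group, C2 bears the trifluoromethyl group, and C5 bears the ester, with O6 as its ring neighbour.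

Geometries from B3LYP-D3(BJ)/def2-SVP; on them electronic energies in the gas phase, barriers from the separated molecules. At B3LYP-D3(BJ)/def2-SVP this step's barrier is 5.9 kcal/mol, at ωB97M-V/def2-TZVP 10.3 kcal/mol: a move by +4.4 kcal/mol. Of its class 111 steps are computed alike: for them that move has a median of +4.4 kcal/mol, and eight of ten lie between +3.4 kcal/mol and +6.1 kcal/mol: this step lies inside that span. For a next step of this class computed alike: add the class's median to the barrier at B3LYP-D3(BJ)/def2-SVP and allow for 1.7 kcal/mol: in eight of ten or more of these steps the sum lay that near the barrier at ωB97M-V/def2-TZVP. For this step too the sum came within the allowance: 10.3 kcal/mol, 0.0 kcal/mol from its barrier at ωB97M-V/def2-TZVP; without the median added the miss is 4.4 kcal/mol; this step is itself among the 111 steps counted.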